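`O=[C:2]1[CH2:8][CH:5]=[CH:1][C@H:9](c2ccco2)[O:4]1`

A furan ring sits on C9 and a carbonyl oxygen on C2 in the reaction `O=[C:2]1[CH2:8][CH:5]=[CH:1][C@H:9](c2ccco2)[O:4]1>>O=[C:2]=[O:4].c1coc(/[CH:9]=[CH:1]/[CH:5]=[CH2:8])c1`. The step drawn here, read from left to right, is a retro-hetero-Diels-Alder loss of carbon dioxide from a 3,6-dihydro-2-pyranone to a diene.

What is the reactant? The reactant `O=[C:2]1[CH2:8][CH:5]=[CH:1][C@H:9](c2ccco2)[O:4]1` is a cyclic ester with a six-membered ring, and the ring runs C2, C8, C5, C1, C9, O4 and back to C2. The ring oxygen O4 links C2 to C9, and that link carries the ester group within the ring.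

What does each ring carbon bear? C2 is the carbonyl carbon: it bears the unlabelled oxygen by a double bond and is bonded to O4 and C8. C8 is a methylene carbon, joined to C2 on one side and to C5 on the other. C5 and C1 each bear one hydrogen and share the ring double bond. C9 is the stereocentre, bonded to C1, O4, one hydrogen and the furan ring, which is attached through the carbon next to the furan oxygen.

Which bonds are lost? Two bonds break, C8-C2 and C9-O4. Both lie in the ring, so the ring opens at two places and two molecules leave it.

Which bonds change their order? O4-C2 rises to a double bond. C8-C5 and C1-C9 each rise to a double bond, and C5-C1 drops to a single bond.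

What is new in the products? In `O=[C:2]=[O:4]`, carbon dioxide, C2 bears two double bonds to oxygen. The open-chain diene `[CH2:8]=[CH:5]/[CH:1]=[CH:9]/c1ccco1` ends in a methylene group at C8 and bears the furan ring on C9, which is no longer a stereocentre; the C1-C9 double bond is drawn trans.

Gas phase, electronic energies, barriers from the reactant at its lowest located minimum; the geometries come from B3LYP-D3(BJ)/def2-SVP. This step's barrier reads 27.4 kcal/mol at B3LYP-D3(BJ)/def2-SVP and 35.4 kcal/mol at ωB97M-V/def2-TZVP, a move by +8.0 kcal/mol. For that change the class's median is +5.8 kcal/mol over 476 steps computed alike; eight of ten lie between +4.9 kcal/mol and +7.3 kcal/mol; this step lies over the upper end of that span. A next step of this class computed alike: its barrier at B3LYP-D3(BJ)/def2-SVP plus the class's median, give or take 1.5 kcal/mol, is what to expect at ωB97M-V/def2-TZVP: it held in eight of ten or more of these steps. For this step the sum is 33.2 kcal/mol and the barrier at ωB97M-V/def2-TZVP 35.4 kcal/mol: 2.2 kcal/mol apart, outside the allowance.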